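`[H]/N=[C:2](/[O:6][CH:3]=C)[N:9](N)O`

I read the drawing before anything else. C2 has three neighbours: the imine nitrogen, O6 and N9. O6 carries a vinyl group, joined through C3. N9 carries an amino group and a hydroxyl group.

The reaction as drawn is `[H]/N=[C:2](/[O:6][CH:3]=C)[N:9](N)O>>N=[C:2]=[O:6].C=[CH:3][N:9](N)O`.

I list what must change. N9-C3 forms. C3-O6 breaks. N9-C2 breaks. C2-O6 rises to a double bond. So two bonds break and one forms. C2 and O6 end up in the product `N=[C:2]=[O:6]`. C3 and N9 end up in the product `C=[CH:3][N:9](N)O`. The reacting atoms N9, C2, O6 and C3 make a ring of four atoms at the transition state.

I start with what a forecaster expected from the structures alone. The forecaster reasoned that C3 was the electrophilic end of an enol ether. It expected the lone pair on N9 to begin adding to C3 while C3-O6 lengthened in response. It thought N9-C2 was stabilised by conjugation with the imine nitrogen. That bond should release only once O6 was free enough to build the new carbon-oxygen double bond. The forecaster concluded that the path would run in two stages through a single transition state. The addition of N9 to C3 with cleavage of C3-O6 should come first, and the snapping of N9-C2 should come next. So C3-O6 was expected to change earlier.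

The forecaster reasoned that the ring of four atoms would force poor orbital overlap. It expected the cleavage of a carbon-oxygen single bond next to the amidine to cost dear. It argued that this cost would stand even with the two products as rewards. The forecaster inferred a figure for the barrier from these costs. The forecaster judged both products to be stable closed-shell molecules. It expected a reaction energy between thermoneutral and mildly exothermic, so the transition state should sit near the middle of the path.

Now I follow the path itself from the reactant end. The level is B3LYP-D3(BJ)/def2-SVP in the gas phase and the energies are given in electronic energy, unless something else is named; a barrier is counted from the minimum at the reactant end of the path. The bond orders are of Wiberg's kind, in the IAO basis.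

I keep my eye on three bonds of the ring: N9-C3, C3-O6 and N9-C2. 25% into the stretch of the path in which the bonds change, the electronic energy at B3LYP-D3(BJ)/def2-SVP in the gas phase stands at 44.5 kcal/mol above the minimum at the reactant end of the path; N9-C3 is 1.90 Å long (bond order 0.31), C3-O6 is 1.59 Å long (0.77), N9-C2 is 1.47 Å long (0.88).

Where does the transition state lie? The transition state comes at 38% of the stretch of the path in which the bonds change. The blind forecast that the transition state would be central holds: judged by how far the bond changes have come, the transition state is central.

How high is it? The climb comes out as a barrier of 52.0 kcal/mol in electronic energy above the minimum at the reactant end of the path at B3LYP-D3(BJ)/def2-SVP in the gas phase. Beside it stands a barrier of 50.6 kcal/mol in electronic energy above the minimum at the reactant end of the path at ωB97M-V/def2-TZVP//B3LYP-D3(BJ)/def2-SVP in the gas phase. On the height, the blind forecast of 45.0 kcal/mol for the barrier in electronic energy above the minimum at the reactant end of the path at B3LYP-D3(BJ)/def2-SVP in the gas phase lies 7.0 kcal/mol under the calculated value.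

I turn to the sequence. Do the bonds go one after the other? Along the path N9-C3 and C3-O6 change together. Along the path N9-C2 lags behind N9-C3. I want the two breaking bonds on one scale. C3-O6 reaches half of its change at 38% of the stretch of the path in which the bonds change, and N9-C2 reaches half of its change at 65% of that stretch. For this pair, the blind forecast that C3-O6 would change before N9-C2 along the path holds: along the path C3-O6 changes before N9-C2. Now the shape of the path: the forecast that the path would run in two stages does not hold: the path runs in one stage.

One point remains to look at, where the stretch runs out, with the same three bonds in view. 100% into the stretch of the path in which the bonds change, the electronic energy at B3LYP-D3(BJ)/def2-SVP in the gas phase stands at 2.6 kcal/mol below the minimum at the reactant end of the path; N9-C3 is 1.41 Å long (bond order 1.05), C3-O6 is 2.63 Å long (0.00), N9-C2 is 2.20 Å long (0.13). The point at 100% of that stretch is not the path's end: its energy stands 12.7 kcal/mol above the minimum at the product end of the path. The calculation gives a -15.3 kcal/mol reaction energy in electronic energy between the minima at the two ends of the path at B3LYP-D3(BJ)/def2-SVP in the gas phase.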